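`CS[c:8]1o[cH:2][cH:6][cH:1]1.C1CC1[CH:7]=[O:4]`

A methylthio group sits on C8 of the furan `CS[c:8]1o[cH:2][cH:6][cH:1]1`; the sulfur, the ring oxygen and C1 are the three neighbours of that carbon. The other carbon beside the ring oxygen, C2, carries a hydrogen, and the ring runs on from C2 through C6 and C1 back to C8, with one hydrogen each on C6 and C1. The second molecule, the aldehyde `C1CC1[CH:7]=[O:4]`, carries a cyclopropyl ring and a hydrogen on its carbonyl carbon C7, whose oxygen is O4. The methylthio group thus stands directly on a reacting carbon of the furan, and the cyclopropyl ring directly on the reacting carbon of the aldehyde.

The aldehyde adds across the two carbons beside the ring oxygen. C8-C7 forms as a new bond between the substituted furan carbon and the carbonyl carbon, and C2-O4 forms as a new bond between the unsubstituted one and the carbonyl oxygen. In the same step, C8-C1 drops to a single bond, C6-C2 drops to a single bond, C7-O4 drops to a single bond, and C1-C6 rises to a double bond. At the transition state, C8, C1, C6, C2, O4 and C7 form a ring of six atoms, reached by the endo approach.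

The product `CS[C@@:8]12O[C@@H:2]([CH:6]=[CH:1]1)[O:4][C@H:7]2C1CC1` is bicyclic. C8 and C2 are its bridgeheads, joined by three bridges: the former furan oxygen alone, the pair C1 and C6, and the pair C7 and O4. The methylthio group stays on C8, which now holds the sulfur, the bridging oxygen, C1 and C7. C2 holds its hydrogen, C6, the bridging oxygen and O4, which puts two oxygens on one carbon. The cyclopropyl ring stays on C7, which keeps its hydrogen and lies between C8 and O4.

A card of this reaction's class is counted over 33 reactions that we have computed ourselves, each with a path that joins its two ends; each is, as drawn, a hetero-Diels-Alder reaction of a diene with a heterodienophile; all of them are computed here along the path that takes the endo approach, and pair a furan with an aliphatic aldehyde. At ωB97M-V/def2-TZVP//B3LYP-D3(BJ)/def2-SVP in the gas phase, all energies are electronic; a barrier counts from the separated molecules. From 14.3 kcal/mol to 28.6 kcal/mol run the middle eight tenths of the card's barriers; the median of all is 26.1 kcal/mol. How far such an estimate carries, the members show: left out in turn and given the median of the others, they are missed by 4.6 kcal/mol on the mean; for 42% of them the estimate lies within two kcal/mol. For this reaction the estimate, the median of the other members, is 26.1 kcal/mol. Its calculated barrier is 27.8 kcal/mol. Against the card's middle eight tenths this barrier lies inside the span. The estimate came out 1.7 kcal/mol too low, a miss smaller than the card's mean error of 4.6 kcal/mol. At the saddle point, for C8-C7 eight of ten of the card's reactions have 1.83 Å to 1.95 Å, the card estimates 1.87 Å, and the calculation gives 1.93 Å; for C2-O4 eight of ten of the card's reactions have 1.90 Å to 2.07 Å, the card estimates 1.98 Å, and the calculation gives 1.92 Å. The saddle point is central, judged by how far the bond changes have come.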